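Which bonds between labelled atoms have to be made and broken in `C[C:6]1=[C:8](c2cc(F)cc(F)c2)[C@H:4]2CC[C@@H:1]1[C:9]2=[O:3]>>C[C:6]1=[CH:1]CC[CH:4]=[C:8]1c1cc(F)cc(F)c1.[C-:9]#[O+:3]`?

As drawn, from left to right, this step is a cheletropic loss of carbon monoxide from a cyclic ketone to a diene.

Two bonds break, C4-C9 and C1-C9, and both belong to the carbonyl carbon C9. No bond forms between atoms that were apart in the reactant.

What holds C9 in place in the reactant? The ketone `C[C:6]1=[C:8](c2cc(F)cc(F)c2)[C@H:4]2CC[C@@H:1]1[C:9]2=[O:3]` is bicyclic. C1 and C4 are its bridgehead carbons, each bearing one hydrogen, and three bridges run between them: C9 alone, with its double bond to O3; two methylene groups; and the pair C6 and C8, joined by a double bond. C1 is bonded to C6, and C4 is bonded to C8.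

What sits on the carbons of that double bond? C6 carries a methyl group. C8 carries a phenyl ring with two fluorine atoms, each meta to the ring carbon bonded to C8.

What do the two fragments become? C9 leaves with O3 as carbon monoxide, `[C-]#[O+]`, drawn with a triple bond between the two atoms. The diene `C[C:6]1=[CH:1]CC[CH:4]=[C:8]1c1cc(F)cc(F)c1` is a ring of six atoms in which C6-C1 rises to a double bond, C4-C8 rises to a double bond, and C8-C6 drops to a single bond. C1 and C4 now each bear one hydrogen on a doubly bonded carbon.

Both barriers are electronic energies in the gas phase, counted from the reactant at its lowest located minimum, on geometries from B3LYP-D3(BJ)/def2-SVP. 36.3 kcal/mol at B3LYP-D3(BJ)/def2-SVP, 33.4 kcal/mol at B3LYP-D3(BJ)/def2-TZVP: this step's barrier moves by -2.9 kcal/mol between the two. Over 386 steps of the class, computed alike, that change has a median of -3.5 kcal/mol; its middle eight tenths run from -4.0 kcal/mol to -2.7 kcal/mol: this step lies inside that span. Take the barrier at B3LYP-D3(BJ)/def2-SVP of a next step computed alike and add the median of its class; the barrier at B3LYP-D3(BJ)/def2-TZVP should lie within 0.8 kcal/mol of that: in the class itself that held for eight of ten or more of the steps. Taken as it is, this step's barrier at B3LYP-D3(BJ)/def2-SVP misses the one at B3LYP-D3(BJ)/def2-TZVP by 2.9 kcal/mol; the sum with the median, 32.8 kcal/mol, is 0.6 kcal/mol off, within the allowance. This step belongs to the 386 steps counted.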